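`[c:9]1cc(cc(Br)c1OC[CH:3]=[CH2:1])[C@@H]1[C@@H](CO)c2cc(Br)ccc2O1`

How high is the barrier to joining C9 to C3?

The reaction as drawn is `[c:9]1cc(cc(Br)c1OC[CH:3]=[CH2:1])[C@@H]1[C@@H](CO)c2cc(Br)ccc2O1>>[C@H:3]1([CH2:1])[c:9]2cc(cc(Br)c2OC1)[C@@H]1[C@@H](CO)c2cc(Br)ccc2O1`.

Read left to right, the step is a five-membered ring closure by an aryl radical on an allyl group.

Which groups sit on or next to the reacting atoms? In the reactant, C9 is the ring carbon with the open valence, and it carries no hydrogen. One of its ring neighbours holds the oxygen of the allyl group, and the next carbon round holds a bromine. The other substituent of this ring, the bicyclic group with its hydroxymethyl arm, stands meta to C9. On the oxygen sits a methylene group, and next to that comes C3, which carries one hydrogen and is doubly bonded to the terminal C1.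

Which bonds change? One bond forms, C3-C9, and none breaks as drawn. C1-C3 becomes a single bond, and in the product the open valence stands on C1, a methylene end.

How close do the two joining carbons stand at the saddle point? The optimised structure has C3-C9 at 2.31 Å in the transition state. The product has C3-C9 at 1.52 Å at the path's product end.

What does C1-C3 measure in the three structures? The calculation finds C1-C3 at 1.32 Å in the path's first minimum, C1-C3 measuring 1.34 Å at the transition state and C1-C3 measuring 1.48 Å at the end of the path.

Now the energies. Here barriers start from the minimum at the start of the path, as gas-phase free energy (298 K and 1 atm, low modes treated after Grimme). Energies and coordinates stem from the neural network potential OrbMol v2. For joining C9 to C3, the calculation gives a barrier of 2.7 kcal/mol. The path started from one starting conformer.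

And where does the step finish? The two sides are separated by a reaction energy that comes to -33.2 kcal/mol between the path's two minima. The potential imitates ωB97M-V with def2-TZVPD.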